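A: The forecaster saw the reaction `CCC/[CH:1]=[CH:6]/[CH2:8][S@:7](C)=[O:4]>>CCC[C@H:1]([CH:6]=[CH2:8])[O:4][S:7]C`, along with the bonds that change, the level and the medium, and it saw no number of the calculation.

B: What can be read off that drawing by eye?

A: S7 carries O4, a methyl group and the allylic carbon C8. C6 joins C8 to the alkene carbon C1, and C1 bears the propyl chain. On the right of the arrow, O4 links C1 to S7, S7 keeps its methyl group, and C8 is the terminal carbon of a new alkene.

B: Which bonds change, then?

A: C1-O4 forms and C8-S7 breaks. C1-C6 drops to a single bond, C6-C8 rises to a double bond and S7-O4 drops to a single bond. As drawn, from left to right, this step is a [2,3]-sigmatropic rearrangement of an allylic sulfoxide or selenoxide (the Mislow-Evans type).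

B: What did the forecaster make of the saddle point from that alone?

A: The forecaster pictured a compact loop of the sulfur, the oxygen and the three allyl carbons. It thought both partial bonds would be stretched, with the electrons spread around the ring.

B: And its place along the path?

A: The forecaster reasoned that the product end should lie a little uphill of the reactant in enthalpy. It expected a central transition state all the same.

B: The two distances?

A: It expected C8-S7 to be stretched from its normal value and C1-O4 to stand out beyond its final length, and it guessed a distance for each.

B: The barrier?

A: The forecaster judged this family of shifts to be accessible near room temperature, and it guessed a figure for the enthalpy of activation on those terms.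

B: Now the calculation. What does it locate?

A: The optimised saddle point has a single imaginary frequency of 220i cm-1. The path has a single stage.

B: Take the breaking bond.

A: The optimised structures have a C8-S7 distance of 1.89 Å at the reactant end of the path and a C8-S7 distance of 2.48 Å at the transition state. The forecast of 2.35 Å for C8-S7 proved 0.13 Å too short, which counts as a hit.

B: The forming bond?

A: The saddle point has a C1-O4 distance of 2.08 Å, set against a C1-O4 distance of 1.45 Å at the product end of the path. The blind forecast of 2.05 Å for C1-O4 at the transition state proved 0.03 Å too short, which counts as a hit.

B: How far have the bonds come at that point?

A: For this question, by bond order is meant the Wiberg bond order in the IAO basis, by charge the IAO charge, at B3LYP-D3(BJ)/def2-SVP. The saddle point carries a bond order of 0.34 for C1-O4 at the transition state and a bond order of 0.35 for C8-S7. Along the allyl carbons and the sulfur it has a bond order of 1.48 for C6-C8, a bond order of 1.43 for C1-C6 and a bond order of 1.16 for S7-O4. As progress, C1-O4 stands at 35% of its change in bond order, and C8-S7 stands at 57% of its change in bond order. The two forming and breaking bonds have made 46% of their change in bond order on average, and the calculation gives a synchronicity of 0.77 at the transition state. As for the position of the saddle point, the blind forecast that the transition state would be central holds: the saddle point is central.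

B: What does the imaginary mode do with those two bonds?

A: C1-O4 makes up 58% of the stretching of the two forming and breaking bonds in the imaginary mode, and C8-S7 makes up 42% of the stretching of the two forming and breaking bonds in the imaginary mode.

B: And the charges on the sulfur and the oxygen?

A: The sulfur sets S7 with a charge of 1.02 e at the reactant end of the path beside S7 with a charge of 0.66 e at the transition state. The oxygen sets O4 with a charge of -0.87 e at the reactant end of the path beside O4 with a charge of -0.71 e at the transition state.

B: What frame do the energies stand in?

A: For all that comes now, the level is B3LYP-D3(BJ)/def2-TZVP//B3LYP-D3(BJ)/def2-SVP in the gas phase, the energies are given in enthalpy and a barrier is counted from the minimum at the reactant end of the path, unless something else is named.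

B: Does a continuum medium touch the climb?

A: At B3LYP-D3(BJ)/def2-SVP, in electronic energy, the SMD (solvation model based on density) continuum model of acetonitrile in place of the gas phase raises the barrier, counted from the reactant at its lowest located minimum, by 2.6 kcal/mol. At B3LYP-D3(BJ)/def2-SVP, in electronic energy, the SMD (solvation model based on density) continuum model of toluene in place of the gas phase raises the barrier, counted from the reactant at its lowest located minimum, by 1.4 kcal/mol.

B: And the barrier itself?

A: In the calculation, one set of structures, the saddle point and the minima on both sides as optimised at B3LYP-D3(BJ)/def2-SVP, gives a barrier in enthalpy above the minimum at the reactant end of the path in the gas phase of 10.3 kcal/mol at B3LYP-D3(BJ)/def2-SVP, 22.3 kcal/mol at M06-2X/def2-TZVP, 20.5 kcal/mol at PBE0-D3(BJ)/def2-TZVP, 16.5 kcal/mol at ωB97X-D/def2-SVP and 17.1 kcal/mol at B3LYP-D3(BJ)/def2-TZVP. The blind forecast of 22.0 kcal/mol for the barrier in enthalpy above the minimum at the reactant end of the path at B3LYP-D3(BJ)/def2-TZVP//B3LYP-D3(BJ)/def2-SVP in the gas phase proved 4.9 kcal/mol too high.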